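`O=[CH:1][N:3](O)N[CH:9]=[O:4]`

Let us start with the ring of atoms in which the bonds change: C1, N3, C9 and O4, four atoms that close into a ring at the saddle point. We draw the reactant, `O=[CH:1][N:3](O)N[CH:9]=[O:4]`, on the left of the board. N3 carries a hydroxyl group and the formyl carbon C1, and it is bonded to the neighbouring nitrogen, which bears a hydrogen and the second formyl group, C9 with its oxygen O4. On the right goes the product, `O=[CH:1][O:4][C@@H:9]1N[N:3]1O`.

Now we read off what has to happen. N3-C9 forms, and with the unlabelled nitrogen already joined to both atoms, a three-membered ring of two nitrogens and one carbon closes in the drawn product. C1-O4 forms, so the formyl group that sat on nitrogen ends up on oxygen, as a formate ester. N3-C1 breaks. C9-O4 drops to a single bond. In effect the formyl group is handed across from N3 to O4 while N3 takes hold of C9, all in the same step.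

What do we want to know? How high is the barrier for such an exchange around four atoms? How does the product, with its small ring, stand against the open reactant in energy? And how far does the answer depend on the level we ask?

We need a convention at this point: unless something else is named, an energy here is an electronic energy at B3LYP-D3(BJ)/def2-SVP in the gas phase, and a barrier is counted from the minimum at the reactant end of the path. That is also the level at which the saddle point and the minima on both sides were optimised; every other level is a single point on those structures.

For the barrier, the calculation finds that the barrier in electronic energy above the minimum at the reactant end of the path in the gas phase, always with the saddle point and the minima on both sides as optimised at B3LYP-D3(BJ)/def2-SVP, comes to 69.2 kcal/mol at B3LYP-D3(BJ)/def2-SVP, 69.6 kcal/mol at B3LYP/def2-SVP, 63.4 kcal/mol at M06-2X/def2-TZVP and 63.8 kcal/mol at ωB97M-V/def2-TZVP. For the other end of the path, the geometry's own level gives a 31.4 kcal/mol reaction energy in electronic energy between the minima at the two ends of the path at B3LYP-D3(BJ)/def2-SVP in the gas phase.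

We now take the other levels one by one, beginning with the one whose name stands closest. Here set against B3LYP-D3(BJ)/def2-SVP, B3LYP/def2-SVP//B3LYP-D3(BJ)/def2-SVP moves the barrier, counted from the minimum at the reactant end of the path, by 0.4 kcal/mol, which counts as about the same, both in electronic energy in the gas phase. Its reaction energy comes out as a 30.9 kcal/mol reaction energy in electronic energy between the minima at the two ends of the path at B3LYP/def2-SVP//B3LYP-D3(BJ)/def2-SVP in the gas phase.

Next on the board is a level with a different name in both parts. We write down that set against B3LYP-D3(BJ)/def2-SVP, M06-2X/def2-TZVP//B3LYP-D3(BJ)/def2-SVP lowers the barrier, counted from the minimum at the reactant end of the path, by 5.8 kcal/mol, both in electronic energy in the gas phase. Between the two ends of the path we have a 23.3 kcal/mol reaction energy in electronic energy between the minima at the two ends of the path at M06-2X/def2-TZVP//B3LYP-D3(BJ)/def2-SVP in the gas phase.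

One level remains. For the two minima it yields a 25.1 kcal/mol reaction energy in electronic energy between the minima at the two ends of the path at ωB97M-V/def2-TZVP//B3LYP-D3(BJ)/def2-SVP in the gas phase. As for the barrier, set against B3LYP-D3(BJ)/def2-SVP, ωB97M-V/def2-TZVP//B3LYP-D3(BJ)/def2-SVP lowers the barrier, counted from the minimum at the reactant end of the path, by 5.4 kcal/mol, both in electronic energy in the gas phase.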